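Which bonds have to be made and broken as you read `[BH3-:4][NH3+:7].[CH2:5]=[O:1]>>[BH2:4][NH2:7].[CH3:5][OH:1]` from left to right? The step drawn here, read from left to right, is a transfer of two hydrogens from an amine borane to a carbonyl group. Start on the left, with the two bonds that are lost: H7-N7 breaks, and B4-H4 breaks. And the two that are new? H7-O1 forms, and H4-C5 forms.

Now look at what carries those atoms. The amine borane is a small molecule: boron B4 and nitrogen N7 are joined by a single bond, and each of them bears three hydrogens. As drawn, B4 has a formal negative charge and N7 a formal positive charge. H4 is one of the three hydrogens on B4, and H7 is one of the three on N7. The other two hydrogens on each atom carry no label, and they stay where they are.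

What is the partner? It is formaldehyde, where carbon C5 bears two hydrogens and a double bond to oxygen O1. There is no other substituent on C5, and O1 bears nothing beyond that double bond.

So where does each named hydrogen go? H4 passes from boron to the carbon end of the carbonyl group, and H7 passes from nitrogen to the oxygen end. C5-O1 drops to a single bond.

What do you have on the right? Methanol, with H4 as a third hydrogen on C5 and the former H7 on O1, and beside it a molecule in which B4 and N7 each bear two hydrogens and no formal charge is drawn. On geometries from B3LYP-D3(BJ)/def2-SVP throughout: electronic energies in the gas phase, with barriers from the complex of the two partners. From the separated molecules this step's barrier at M06-2X/def2-TZVP reads -0.4 kcal/mol: the minus sign means that the saddle point lies below them; they first bind to a complex 9.1 kcal/mol below them, and from that complex the barriers here are counted. This step's barrier reads 8.7 kcal/mol at M06-2X/def2-TZVP and 11.2 kcal/mol at ωB97M-V/def2-TZVP, a move by +2.5 kcal/mol. That move has a median of +2.3 kcal/mol in its class (155 steps computed alike) and runs from +1.7 kcal/mol to +2.9 kcal/mol in eight of ten: this step lies inside that span. A next step of this class computed alike: its barrier at M06-2X/def2-TZVP plus the class's median, give or take 0.6 kcal/mol, is what to expect at ωB97M-V/def2-TZVP: it held in eight of ten or more of these steps. On this step itself 8.7 kcal/mol with the median added gives 11.0 kcal/mol, 0.2 kcal/mol from the 11.2 kcal/mol at ωB97M-V/def2-TZVP: within that allowance; without the median added the miss is 2.5 kcal/mol; this step is one of the 155 steps counted.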